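We begin at the reactant end of the path, where every bond stands as drawn, and we write the whole change on the board: `CC[S@@:2](=O)[O:6][CH2:8][C:9]#[C:3]c1ccoc1>>CC[S:2](=O)(=[O:6])[C:3](c1ccoc1)=[C:9]=[CH2:8]`. The step drawn here, read from left to right, is a [2,3] rearrangement of a propargyl sulfinate to an allenyl sulfone.

On the left we read an ethyl group on sulfur S2, which also carries one doubly bonded oxygen and the singly bonded O6. From O6 the chain runs to the methylene carbon C8, on to C9, and across a triple bond to C3, and C3 carries the furan ring. On the right, S2 holds the ethyl group, two doubly bonded oxygens, one of them O6, and C3. C3 still carries the furan ring, and C3, C9 and C8 make up an allene with a methylene end at C8.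

Let us name the changes on the board. C3-S2 forms, joining sulfur to the carbon that bears the ring. C8-O6 breaks, cutting the chain away from O6. C3-C9 drops to a double bond, C9-C8 rises to a double bond, and O6-S2 rises to a double bond. S2, O6, C8, C9 and C3 are the reacting atoms, and at the transition state they form a ring of five atoms.

Before we walk the path, a word on conventions: the level is B3LYP-D3(BJ)/def2-SVP in the gas phase, the energies are given in electronic energy and a barrier is counted from the minimum at the reactant end of the path, unless something else is named. For the bonds, charges are IAO charges and bond orders are Wiberg bond orders in the IAO basis.

So we set out from the reactant end. Where does the transition state lie? The transition state comes at 36% of the stretch of the path in which the bonds change. How high is that saddle point? The climb comes out as a barrier of 33.2 kcal/mol at B3LYP-D3(BJ)/def2-SVP in the gas phase, in electronic energy, above the minimum at the reactant end of the path. Next to it stands a barrier of 32.2 kcal/mol at ωB97M-V/def2-TZVP//B3LYP-D3(BJ)/def2-SVP in the gas phase, in electronic energy, above the minimum at the reactant end of the path. And how far have C3-S2 and C8-O6 come in bond order at that point? At the transition state the two forming and breaking bonds stand, on average, at 46% of their change in bond order; under 40% counts as early and over 60% as late, so it is central; the per cent of the stretch measures something else, the place on the way. Along the path the bonds change in one stage.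

We put our finger on C3-S2 and C8-O6 once more: 50% of the way along the stretch of the path in which the bonds change, the electronic energy at B3LYP-D3(BJ)/def2-SVP in the gas phase lies 30.6 kcal/mol above the minimum at the reactant end of the path; C3-S2 measures 2.22 Å (bond order 0.42), C8-O6 measures 2.11 Å (0.25). Sulfur S2 stays in view, and so does C8. 98% of the way along that stretch, the energy lies at 11.3 kcal/mol; C3-S2 measures 1.92 Å (bond order 0.65), C8-O6 measures 2.67 Å (0.02). The point at 98% of that stretch is not the path's end: its energy stands 11.7 kcal/mol above the minimum at the product end of the path. The calculation gives a -0.4 kcal/mol reaction energy at B3LYP-D3(BJ)/def2-SVP in the gas phase, in electronic energy, between the minima at the two ends of the path. The def2-SVP basis is too small for the bonds of oxidised sulfur. B3LYP-D3(BJ)/def2-SVP puts this step's reaction energy too high: on the same geometries ωB97M-V/def2-TZVP gives -13.6 kcal/mol.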